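The bonds to be made and broken can be read off `C/[N+:3]([CH2-:4])=[CH:9]\C#N.CN(C)C(=O)[CH:1]=[CH2:8]>>CN(C)C(=O)[C@H:1]1[CH2:4][N:3](C)[C@@H:9](C#N)[CH2:8]1`. As drawn, from left to right, this step is a 1,3-dipolar cycloaddition of an azomethine ylide to an alkene.

Two bonds form, C9-C8 and C4-C1, and each joins a carbon of one molecule to a carbon of the other. No atom leaves, and no single bond is lost between the two sides as drawn. The ylide `[CH2-:4]/[N+:3](C)=[CH:9]/C#N` is an open chain with two formal charges: N3 bears the plus charge and a methyl group, and the methylene carbon C4 bears the minus charge. C9 is the double-bonded partner of N3 and carries a cyano group and one hydrogen. The alkene `[CH2:8]=[CH:1]C(=O)N(C)C` has a bare methylene end at C8, while C1 carries a dimethylamide group and one hydrogen. C8-C1 drops to a single bond. The nitrogen-carbon double bond of the ylide is also drawn single on the product side, and the formal charges are gone. The product `CN(C)C(=O)[C@@H:1]1[CH2:8][C@H:9](C#N)[N:3](C)[CH2:4]1` is one uncharged molecule, a pyrrolidine: a saturated five-membered ring with one nitrogen. Its ring runs C1, C4, N3, C9, C8 and back to C1. C1 and C9 are its two stereocentres, both bonded to C8, and the drawing fixes the configuration of each.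

In this class two molecules become one; both reaction energies are differences between the separate, relaxed molecules of the two sides, product side less reactant side; geometries, harmonic frequencies and energies are all computed at B3LYP-D3(BJ)/def2-SVP in the gas phase; each species counts as an ideal gas at 1 atm, 298.15 K. This step has an electronic reaction energy of -57.1 kcal/mol; in free energy it stands at -38.0 kcal/mol: a correction of +19.1 kcal/mol. By itself the entropy term is +15.2 kcal/mol: of two molecules' translation and rotation only one molecule's is left in the product; the rest of the correction, +3.9 kcal/mol, is zero-point energy and thermal enthalpy. Across all classes, over 22,021 computed steps in which two molecules become one (none larger than 28 non-hydrogen atoms), +18.1 kcal/mol is the median correction, and from +16.1 kcal/mol to +19.7 kcal/mol lie four in five; where no class is known, add 18.1 kcal/mol to the electronic reaction energy and keep a margin of 2.0 kcal/mol. That count is mostly of cycloadditions, though, and a whole class of any kind can lie outside its margin, often at about 15 kcal/mol. Set apart as this class, 449 counted steps show a median correction of +18.7 kcal/mol, with +17.6 kcal/mol to +19.7 kcal/mol for four in five; the step told here stands inside that range. With the class known, add 18.7 kcal/mol to a further step's electronic reaction energy to get the one in free energy, with a margin of 1.1 kcal/mol (how far that range reaches from its median); what the margin covers is the correction's spread, not the error of a reaction energy. For this step the count of molecules alone leads to -39.0 kcal/mol, the calculation to -38.0 kcal/mol: a gap of 1.0 kcal/mol, inside the count's margin of 2.0 kcal/mol. With the class known, -57.1 kcal/mol plus 18.7 kcal/mol comes to -38.4 kcal/mol, which leaves 0.4 kcal/mol to the computed -38.0 kcal/mol, inside the class's margin of 1.1 kcal/mol; on this step the class's rule is the closer of the two. B3LYP-D3(BJ)/def2-SVP puts this step's electronic reaction energy too high: on the same geometries ωB97M-V/def2-TZVP gives -65.0 kcal/mol.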